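`C1CO[B:2]([CH2:9][CH:1]=[CH2:5])O1.FC(F)C[CH:8]=[O:6]`

B2 carries two ring oxygens and one carbon, the methylene C9. C9 is joined to C1, and C1 is double-bonded to the terminal methylene C5. On the other partner, C8 is an aldehyde carbon: it carries O6 by a double bond, one hydrogen, and a methylene that bears a difluoromethyl group. The reaction as drawn is `C1CO[B:2]([CH2:9][CH:1]=[CH2:5])O1.FC(F)C[CH:8]=[O:6]>>FC(F)C[C@@H:8]([CH2:5][CH:1]=[CH2:9])[O:6][B:2]1OCCO1`. As drawn, from left to right, this step is an allylboration of an aldehyde.

The boron compound is an allyl boronate. Its boron sits in a five-membered ring, made up of B2, two oxygens and the two methylene carbons of a glycol unit. That ring takes no part in the bond changes. The aldehyde has no substituent on C8 beyond its hydrogen and its fluorinated chain.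

Six atoms are involved: B2, C9, C1, C5, C8 and O6. The carbon that bonds to the aldehyde is C5, the end of the allyl group remote from boron, and C9 is not the atom that reaches C8. C5-C8 forms, joining that allyl end to the aldehyde carbon. B2-O6 forms, joining boron to the aldehyde oxygen. C9-B2 breaks, and the allyl group parts from boron. C1-C9 rises to a double bond, and C5-C1 drops to a single bond. O6-C8 drops to a single bond. At the saddle point the reacting atoms form a ring of six atoms, in a boat shape.

In the product, `[CH2:9]=[CH:1][CH2:5][C@H:8](CC(F)F)[O:6][B:2]1OCCO1`, C8 is a stereocentre drawn with one configuration, bearing hydrogen, O6, the allyl group through C5, and the fluorinated chain. Boron now bears three oxygens, and C9 is a terminal methylene.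

On geometries from B3LYP-D3(BJ)/def2-SVP throughout: electronic energies in the gas phase, with barriers from the separated molecules. 5.5 kcal/mol at B3LYP-D3(BJ)/def2-SVP, 11.6 kcal/mol at B3LYP-D3(BJ)/def2-TZVP: this step's barrier moves by +6.1 kcal/mol between the two. Its class, 56 steps computed alike, has a median of +6.8 kcal/mol for that change, with eight of ten from +5.6 kcal/mol to +8.1 kcal/mol: this step lies inside that span. The barrier at B3LYP-D3(BJ)/def2-SVP with the class's median added came within 1.3 kcal/mol of the barrier at B3LYP-D3(BJ)/def2-TZVP in eight of ten or more of these steps: allow for as much on a next step of the class. For this step too the sum came within the allowance: 12.3 kcal/mol, 0.7 kcal/mol from its barrier at B3LYP-D3(BJ)/def2-TZVP.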